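`O=[c:6]1[o:2][c:3](-c2cccc(C3OCCO3)c2)[n:1][s:8]1`

Notes to self on this ring. C3 carries the aryl ring, and that aryl ring carries a cyclic acetal group at its meta position. C6 is the carbonyl carbon, with its exocyclic oxygen, and it sits between O2 and S8 in the five-membered ring. N1 links C3 to S8, so the ring runs C6, O2, C3, N1, S8. The reaction as drawn: `O=[c:6]1[o:2][c:3](-c2cccc(C3OCCO3)c2)[n:1][s:8]1>>O=[C:6]=[O:2].c1cc(C2OCCO2)cc([C:3]#[N+:1][S-:8])c1`. As drawn, from left to right, this step is a loss of carbon dioxide from a 1,3,4-oxathiazol-2-one to a nitrile sulfide. Two bonds break, C3-O2 and S8-C6, and both are ring bonds. The carbonyl carbon leaves with O2 and its exocyclic oxygen, and C3, N1 and S8 stay on the aryl ring as a chain.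

From the structures alone, the forecaster reasoned that S8-C6 would be the weaker and longer of the two ring bonds. The forecaster thought that breaking S8-C6 would let C6 start to straighten toward carbon dioxide. It reasoned that C3-O2 would be stronger and would lag, lengthening mainly once S8-C6 had opened. The forecaster expected one stage: a single transition state and no intermediate. The forecaster judged that the transition state should sit roughly midway, with both bonds stretched. The forecaster argued that thermal ring fragmentations of this kind should need heating, and that aryl conjugation should lower the barrier only slightly.

Conventions for what comes next: unless something else is named, an energy here is an electronic energy at B3LYP-D3(BJ)/def2-SVP in the gas phase, and a barrier is counted from the minimum at the reactant end of the path. Bond orders are Wiberg bond orders in the IAO basis and charges are IAO charges.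

Start with the four ring atoms that lose a partner, C3, O2, S8 and C6. At 26% of the stretch of the path in which the bonds change the electronic energy at B3LYP-D3(BJ)/def2-SVP in the gas phase is 25.7 kcal/mol above the minimum at the reactant end of the path, with C3-O2 at 1.78 Å (bond order 0.62), S8-C6 at 2.00 Å (0.78).

Where along the stretch does the saddle point fall? The transition state lies at 48% of the stretch of the path in which the bonds change. The blind forecast that the transition state would be central does not hold: judged by how far the bond changes have come at the transition state, 62% on average (under 40% early, over 60% late), the transition state is late; the per cent of the stretch says where it lies on the way, which is another measure.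

Do C3-O2 and S8-C6 change together or one after the other? The blind forecast that S8-C6 would change before C3-O2 along the path does not hold: along the path C3-O2 changes before S8-C6. For the two bonds in turn, C3-O2 reaches half of its change at 32% of the stretch of the path in which the bonds change, and S8-C6 reaches half of its change at 48% of that stretch. As for the shape of the path, the blind forecast that the path would run in one stage holds: the path has a single stage.

How high is the saddle point? The calculation finds a barrier in electronic energy above the minimum at the reactant end of the path at ωB97M-V/def2-TZVP//B3LYP-D3(BJ)/def2-SVP in the gas phase that comes to 41.2 kcal/mol. Right beside it stands a barrier in electronic energy above the minimum at the reactant end of the path at B3LYP-D3(BJ)/def2-SVP in the gas phase that comes to 33.5 kcal/mol. The blind forecast of 30.0 kcal/mol for the barrier in electronic energy above the minimum at the reactant end of the path at B3LYP-D3(BJ)/def2-SVP in the gas phase came out 3.5 kcal/mol too low.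

Look again at C3-O2 and S8-C6. At 96% of the stretch of the path in which the bonds change the electronic energy at B3LYP-D3(BJ)/def2-SVP in the gas phase is 20.2 kcal/mol above the minimum at the reactant end of the path, with C3-O2 at 2.46 Å (bond order 0.02), S8-C6 at 2.69 Å (0.12). At 96% of that stretch the path is not yet at its end: the energy there lies 11.8 kcal/mol above the minimum at the product end of the path. The calculation gives a reaction energy in electronic energy between the minima at the two ends of the path at B3LYP-D3(BJ)/def2-SVP in the gas phase that comes to 8.4 kcal/mol.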